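How far along its path does the saddle point of this step lie, and where does that place it among the steps of its class?

The groups at the reacting atoms can be read off the reaction as drawn: `FC(F)(F)c1ccc([C:1]([CH:7]=[CH2:8])=[N+:6]=[N-:9])cc1>>FC(F)(F)c1ccc([C:1]2=[CH:7][CH2:8][N:9]=[N:6]2)cc1`. C1 carries a benzene ring, and that ring bears a trifluoromethyl group para to C1. The same carbon carries the diazo group through N6 and the vinyl group through C7. C7 bears one hydrogen, and C8, the methylene end of the vinyl group, bears two. N6 and N9 carry no substituent: N6 is the inner nitrogen of the diazo group, with a formal positive charge, and N9 is the outer one, with a formal negative charge. The reacting atoms thus form an open chain of five atoms, C8, C7, C1, N6 and N9, and the benzene ring is the one group on that chain apart from the hydrogens.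

The step drawn here, read from left to right, is a 1,5-electrocyclisation of a vinyldiazo compound to a 3H-pyrazole.

The reactant is an open chain whose two ends are C8 and N9, and in the product these two ends are joined. C8-N9 forms, and it is the one new bond of the step. No bond breaks as drawn. C7-C1 rises to a double bond, and C8-C7 drops to a single bond. N6-N9 is drawn as a double bond on both sides of the arrow. C1 stays bonded to N6 and to the benzene ring. C7 keeps its one hydrogen and C8 keeps its two, so no hydrogen moves. Going round the product from C1, a double bond leads to C7, a single bond to C8, a single bond to N9, a double bond to N6, and a single bond back to C1. The product therefore holds a five-membered ring of three carbons and two nitrogens, and it carries no formal charges. The benzene ring and its trifluoromethyl group are drawn the same on both sides.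

A bond's progress is the share made of its change in Wiberg bond order from end to end of the path; the energies, electronic, in the gas phase, at B3LYP-D3(BJ)/def2-SVP, count from the minimum at the reactant end of the path. 24.0 kcal/mol up to the saddle point, -8.1 kcal/mol from end to end of the path. The saddle point in numbers: C8-N9 2.19 Å (bond order 0.44). There the forming bond has come 39% of its way; in its class, 58 steps computed alike, the median is 41% and eight of ten lie between 38% and 43%: this step lies at the lower edge of that span, within a point of its end. Halved at the median of their reaction energies, -2.4 kcal/mol, these steps show a median of 40% at the saddle points of the half with the lower reaction energies and of 42% in the other half: in this class the bonds have come less far at the saddle points of the steps with the lower reaction energies; this step is of the half with the lower reaction energies. Its class beside two others computed alike, in the order of their median reaction energies; each gives that median and the median of how far the bonds have come at the saddle points: 405 steps of the kind a 1,3-dipolar cycloaddition of a sulfine (a thiocarbonyl oxide) to an alkyne: -57.5 kcal/mol, 30%; 54 steps of the kind a ring closure of an alpha-diazoimine to a 1,2,3-triazole: -22.4 kcal/mol, 20%; this step's own class, 58 steps: -2.4 kcal/mol, 41%. In this step's class the bonds have come within 3 points of the class's median in eight of ten or more of the steps: so much to allow for on a next step of the class; less far the lower that next step's reaction energy. At the more reliable ωB97M-V/def2-TZVP the median reaction energy for this step's class would be about -9 kcal/mol in place of -2.4 kcal/mol. At ωB97M-V/def2-TZVP the median reaction energy for the 1,3-dipolar cycloaddition of a sulfine to an alkyne would be about -50 kcal/mol in place of -57.5 kcal/mol.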